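What sits on the reacting atoms in `C[S@:8]([CH2:2][C:7](Cl)=[CH2:6])=[N:1]C(=O)c1ccoc1>>C[S:8][N:1](C(=O)c1ccoc1)[CH2:6][C:7](Cl)=[CH2:2]`? S8 carries a methyl group and is doubly bonded to N1. N1 carries a carbonyl group attached to a furan ring. C2 is the methylene carbon on S8, C7 carries the chlorine, and C6 is the methylene end of the double bond to C7.

Which bonds must change? C2-S8 breaks and C6-N1 forms, while C6-C7 and S8-N1 drop to single bonds and C7-C2 rises to a double bond. The step drawn here, read from left to right, is a [2,3] rearrangement of an allyl sulfilimine to an N-allyl sulfenamide.

What could be foreseen from the drawing alone? One would expect the acyl group to draw the negative charge of N1 into its carbonyl. The forecaster reasoned that this should make N1 a less eager nucleophile and so raise the barrier above simple alkyl cases. The forecaster argued that the cyclic transition state should still keep the step easy. The forecaster expected the change from a polarised ylide to a neutral product to run downhill, and it reasoned that losing the delocalisation at the acyl group should temper that gain.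

A sceptic first asks what the word barrier is to mean. Here the level is ωB97M-V/def2-TZVP//B3LYP-D3(BJ)/def2-SVP in the gas phase, energies are told in electronic energy and a barrier is measured from the reactant at its lowest located minimum, save where something else is named. On that footing the calculation arrives at a 25.3 kcal/mol barrier in electronic energy above the reactant at its lowest located minimum at ωB97M-V/def2-TZVP//B3LYP-D3(BJ)/def2-SVP in the gas phase. The blind forecast of 22.0 kcal/mol for the barrier in electronic energy above the reactant at its lowest located minimum at ωB97M-V/def2-TZVP//B3LYP-D3(BJ)/def2-SVP in the gas phase proved 3.3 kcal/mol too low.

Does the answer depend on the method? Level after level on the same structures (the saddle point and the minima on both sides, from B3LYP-D3(BJ)/def2-SVP), the barrier in electronic energy above the reactant at its lowest located minimum in the gas phase reads 13.8 kcal/mol at B3LYP-D3(BJ)/def2-SVP, 14.9 kcal/mol at B3LYP-D3(BJ)/6-31G(d), 18.3 kcal/mol at B3LYP-D3(BJ)/def2-TZVP, 20.2 kcal/mol at ωB97X-D/def2-SVP and 25.3 kcal/mol at ωB97M-V/def2-TZVP.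

How far does each step away from the level of the geometries reach? Keeping the functional and changing the basis set, with B3LYP-D3(BJ)/def2-SVP as the reference, B3LYP-D3(BJ)/6-31G(d)//B3LYP-D3(BJ)/def2-SVP gives a barrier, counted from the reactant at its lowest located minimum, that is 1.1 kcal/mol higher, in electronic energy in the gas phase. Another basis set under the same functional gives the next answer: with B3LYP-D3(BJ)/def2-SVP as the reference, B3LYP-D3(BJ)/def2-TZVP//B3LYP-D3(BJ)/def2-SVP gives a barrier, counted from the reactant at its lowest located minimum, that is 4.5 kcal/mol higher, in electronic energy in the gas phase. Changing the functional and keeping the basis set, with B3LYP-D3(BJ)/def2-SVP as the reference, ωB97X-D/def2-SVP//B3LYP-D3(BJ)/def2-SVP gives a barrier, counted from the reactant at its lowest located minimum, that is 6.4 kcal/mol higher, in electronic energy in the gas phase.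

And what of the surroundings? Four continuum treatments can be asked. At B3LYP-D3(BJ)/def2-SVP, in electronic energy, a conductor-like polarizable continuum model of acetonitrile in place of the gas phase raises the barrier, counted from the reactant at its lowest located minimum, by 1.1 kcal/mol. Next, at B3LYP-D3(BJ)/def2-SVP, in electronic energy, the SMD (solvation model based on density) continuum model of acetonitrile in place of the gas phase moves the barrier, counted from the reactant at its lowest located minimum, by 0.6 kcal/mol: the two values count as about the same. Then, at B3LYP-D3(BJ)/def2-SVP, in electronic energy, a conductor-like polarizable continuum model of toluene in place of the gas phase moves the barrier, counted from the reactant at its lowest located minimum, by 0.7 kcal/mol: the two values count as about the same. Finally, at B3LYP-D3(BJ)/def2-SVP, in electronic energy, the SMD (solvation model based on density) continuum model of toluene in place of the gas phase moves the barrier, counted from the reactant at its lowest located minimum, by 0.1 kcal/mol: the two values count as about the same.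

Where does the step lead? The path shows a reaction energy that comes to -20.1 kcal/mol in electronic energy between the minima at the two ends of the path at ωB97M-V/def2-TZVP//B3LYP-D3(BJ)/def2-SVP in the gas phase. The same path carries a reaction energy that comes to -26.2 kcal/mol in electronic energy between the minima at the two ends of the path at B3LYP-D3(BJ)/def2-SVP in the gas phase. The two species show a reaction energy that comes to -17.3 kcal/mol in electronic energy between the reactant and the product, each at its lowest located minimum at ωB97M-V/def2-TZVP//B3LYP-D3(BJ)/def2-SVP in the gas phase. The blind forecast of -22.0 kcal/mol for the reaction energy in electronic energy between the reactant and the product, each at its lowest located minimum at ωB97M-V/def2-TZVP//B3LYP-D3(BJ)/def2-SVP in the gas phase proved 4.7 kcal/mol too low.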